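`C/[CH:1]=[CH:8]/N.C[C:3](=[NH:5])[CH3:7]>>C[C:3]([NH:5][CH:1](C)[CH2:8]N)=[CH2:7]` Of the two carbons of the enamine's double bond, the methyl-bearing one and the amino-bearing one, whose charge changes most on the way to the transition state?

As drawn, the reactants are an enamine, `C/[CH:1]=[CH:8]/N`, and the imine of acetone, `C[C:3](=[NH:5])[CH3:7]`; the product is `C[C:3]([NH:5][CH:1](C)[CH2:8]N)=[CH2:7]`. H7-C8 and N5-C1 form, and C7-H7 breaks. The reacting atoms form a ring of six atoms at the transition state. In the computed path, where the path begins, the two partners lie side by side in one complex.

Atom by atom, the IAO charge, at B3LYP-D3(BJ)/def2-SVP, in e at the reactant end of the path, then at the transition state, then at the product end: H7 0.14, 0.16, 0.13; C7 -0.40, -0.39, -0.42; C3 0.21, 0.17, 0.13; N5 -0.45, -0.43, -0.34; C1 -0.20, -0.03, 0.02; C8 -0.05, -0.14, -0.14. In the calculation, among the named atoms C1 has become more positive by 0.17 e on the way to the transition state, more than any other. C1 is the methyl-bearing carbon of the enamine's double bond, the atom that the imine nitrogen attacks, and its neighbour in that double bond bears the amino group. Of the whole shift in charge on the named atoms the larger part lies before the transition state. Between the enamine and the imine, neither partner's net charge reaches 0.05 e at the transition state.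

Bond by bond, the Wiberg order (IAO basis, at B3LYP-D3(BJ)/def2-SVP) at the reactant end of the path, the transition state, the product end: H7-C8 0.00, 0.45, 0.94; N5-C1 0.00, 0.44, 0.99; C7-H7 0.95, 0.45, 0.00; C7-C3 1.01, 1.32, 1.77; C3-N5 1.92, 1.52, 1.15; C8-C1 1.82, 1.35, 0.98. Over the bonds that form or break (H7-C8, N5-C1 and C7-H7), and not over those that only change their order, the synchronicity at the transition state comes to 0.95; at 1 all of them would have gone through the same share of their change in bond order. Added up over the changing bonds that end at one atom, the Wiberg orders at the reactant end of the path, at the transition state and at the product end come to: C1 (N5-C1 and C8-C1): 1.82, 1.79, 1.97, at the transition state neither lowest nor highest by as much as 0.10. For the hydrogen passing from the imine's methyl group to the enamine carbon while the nitrogen-carbon bond closes, the calculation gives a 43.6 kcal/mol barrier in electronic energy above the separated molecules at ωB97M-V/def2-TZVP//B3LYP-D3(BJ)/def2-SVP in the gas phase.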